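Note to self, drawing first: `C[N+:2](=[CH2:1])[N-:6]C(=O)C(F)(F)F.c1csc([C:7]#[CH:4])c1>>C[N:2]1[CH2:1][C:7](c2cccs2)=[CH:4][N:6]1C(=O)C(F)(F)F`. N2 carries a methyl group and the plus charge, and it is double-bonded to the methylene carbon C1. Its other neighbour, N6, carries the minus charge and the trifluoroacetyl group. On the other partner, C7 bears the thiophene ring, while C4 is the terminal carbon with its one hydrogen. The new bonds are C1-C7 and N6-C4. C1-N2 drops to a single bond, and C7-C4 is drawn triple on the left and double on the right. The drawn product holds a five-membered ring.

The step drawn here, read from left to right, is a 1,3-dipolar cycloaddition of an azomethine imine to an alkyne.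

The forecaster reasoned that azomethine imines are stabilized dipoles and that alkynes are modest partners for them. It expected the trifluoroacetyl group to lower the orbital energies of the dipole and the thienyl alkyne to be electron-rich enough to match. That pairing should keep the barrier from getting high. The forecaster expected a strongly exothermic step because two single bonds take the place of pi bonds. It also thought that the weaker alkyne pi bond and the conjugated double bond of the product should give more energy than an alkene case.

Now the actual climb. The level is ωB97M-V/def2-TZVP//B3LYP-D3(BJ)/def2-SVP in the gas phase, the energies are given in electronic energy and a barrier is counted from the separated molecules, unless something else is named. The calculation has a barrier of 13.0 kcal/mol above the separated molecules, in electronic energy at ωB97M-V/def2-TZVP//B3LYP-D3(BJ)/def2-SVP in the gas phase. As for the height of the saddle point, the blind forecast of 16.0 kcal/mol for the barrier in electronic energy above the separated molecules at ωB97M-V/def2-TZVP//B3LYP-D3(BJ)/def2-SVP in the gas phase lies 3.0 kcal/mol over the calculated value.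

Next, the kinds of energy, one at a time. With zero-point energy included, the saddle point stands at a barrier of 13.9 kcal/mol above the separated molecules, in electronic energy with zero-point energy at ωB97M-V/def2-TZVP//B3LYP-D3(BJ)/def2-SVP in the gas phase.

The enthalpy of activation is the heat content of the saddle point minus that of the starting state, so it carries zero-point and thermal energy plus the pressure-volume term. Here that quantity comes to a barrier of 13.7 kcal/mol above the separated molecules, in enthalpy at ωB97M-V/def2-TZVP//B3LYP-D3(BJ)/def2-SVP in the gas phase.

Free energy comes next, with a barrier of 25.8 kcal/mol above the separated molecules, in free energy (harmonic, 1 atm) at ωB97M-V/def2-TZVP//B3LYP-D3(BJ)/def2-SVP in the gas phase. Treating the low modes after Grimme gives a barrier of 27.5 kcal/mol above the separated molecules, in free energy (low modes after Grimme, 1 atm) at ωB97M-V/def2-TZVP//B3LYP-D3(BJ)/def2-SVP in the gas phase. Switching the standard state gives a barrier of 23.9 kcal/mol above the separated molecules, in free energy (harmonic, 1 M) at ωB97M-V/def2-TZVP//B3LYP-D3(BJ)/def2-SVP in the gas phase. With both treatments in place, the entry is a barrier of 25.6 kcal/mol above the separated molecules, in free energy (low modes after Grimme, 1 M) at ωB97M-V/def2-TZVP//B3LYP-D3(BJ)/def2-SVP in the gas phase.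

All of that started from the separated molecules. The other zero is the complex, where the climb comes out as a barrier of 15.4 kcal/mol above the complex of the two partners, in electronic energy at ωB97M-V/def2-TZVP//B3LYP-D3(BJ)/def2-SVP in the gas phase. Free energy from that same zero gives a barrier of 17.5 kcal/mol above the complex of the two partners, in free energy (harmonic, 1 atm) at ωB97M-V/def2-TZVP//B3LYP-D3(BJ)/def2-SVP in the gas phase.

Now where the step leads.

The step shows a reaction energy of -56.2 kcal/mol between the minima at the two ends of the path, in electronic energy at ωB97M-V/def2-TZVP//B3LYP-D3(BJ)/def2-SVP in the gas phase.

It also shows a reaction energy of -56.2 kcal/mol between the minima at the two ends of the path, in electronic energy at B3LYP-D3(BJ)/def2-SVP in the gas phase.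

Last comes a reaction energy of -59.4 kcal/mol between the separate, relaxed molecules of the two sides, in electronic energy at ωB97M-V/def2-TZVP//B3LYP-D3(BJ)/def2-SVP in the gas phase.

The blind forecast of -48.0 kcal/mol for the reaction energy in electronic energy between the separate, relaxed molecules of the two sides at ωB97M-V/def2-TZVP//B3LYP-D3(BJ)/def2-SVP in the gas phase lies 11.4 kcal/mol over the calculated value.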